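Notes on one step. The forecaster saw the structures, the bonds that change, the level, the medium and what was asked. It saw no number of the calculation.

The step as drawn: `CC[C:4](=O)[O:2]/[CH:7]=[N:1]/c1cc(F)cc(F)c1>>CC[C:4](=O)[N:1](c1cc(F)cc(F)c1)[CH:7]=[O:2]`. As drawn, from left to right, this step is a Mumm rearrangement.

Reading the left side: C4 is a carbonyl carbon carrying an ethyl group, and it is bonded to O2. O2 is joined by a single bond to C7, a carbon with one hydrogen. C7 is double-bonded to N1, and N1 carries a phenyl ring with two fluorines. Reading the right side: N1 now holds C4, C7 and the ring, and C7 is double-bonded to O2. So N1-C4 forms and O2-C4 breaks. C7-O2 rises to a double bond and C7-N1 drops to a single bond.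

The forecaster reasoned that a transfer between two atoms held on C7 would have poor angles. It thought that no base or proton relay would be there to help. The forecaster pictured C4 going tetrahedral-like as N1 would attack it. It judged that the electrophilic carbon C4 and the available lone pair on N1 would work in favour of the step. The forecaster expected the two fluorines to make N1 somewhat less nucleophilic and to raise the barrier a little. The forecaster guessed one figure for the barrier from these points. It reasoned that the product would be more stable than the reactant. The forecaster concluded that the transition state would be central and balanced. It expected N1-C4 to be still long at the transition state. It also expected O2-C4 to be stretched beyond a normal ester bond and to stay shorter than N1-C4.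

That leaves three questions for the calculation: the height of the barrier, the two lengths and the look of the saddle point. Energies are given in electronic energy at ωB97M-V/def2-TZVP//B3LYP-D3(BJ)/def2-SVP in the gas phase and a barrier is counted from the reactant at its lowest located minimum, unless something else is named.

How high is the climb? Start with the continuum media. At B3LYP-D3(BJ)/def2-SVP, in electronic energy, a conductor-like polarizable continuum model of acetonitrile in place of the gas phase moves the barrier, counted from the reactant at its lowest located minimum, by 0.4 kcal/mol: the two values count as about the same. With the other continuum model, at B3LYP-D3(BJ)/def2-SVP, in electronic energy, the SMD (solvation model based on density) continuum model of acetonitrile in place of the gas phase lowers the barrier, counted from the reactant at its lowest located minimum, by 1.1 kcal/mol. Now the functionals and basis sets. Level after level on the same structures (the saddle point and the minima on both sides, from B3LYP-D3(BJ)/def2-SVP), the barrier in electronic energy above the reactant at its lowest located minimum in the gas phase reads 21.1 kcal/mol at B3LYP-D3(BJ)/def2-SVP, 23.0 kcal/mol at ωB97X-D/6-311+G(d,p), 23.9 kcal/mol at ωB97X-D/def2-SVP, 23.5 kcal/mol at ωB97X-D/def2-TZVP and 23.7 kcal/mol at ωB97M-V/def2-TZVP. On the height, the blind forecast of 28.0 kcal/mol for the barrier in electronic energy above the reactant at its lowest located minimum at ωB97M-V/def2-TZVP//B3LYP-D3(BJ)/def2-SVP in the gas phase was 4.3 kcal/mol too high.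

Next, the two ends of the step: the calculation has a reaction energy of -9.7 kcal/mol at ωB97M-V/def2-TZVP//B3LYP-D3(BJ)/def2-SVP in the gas phase, in electronic energy, between the reactant and the product, each at its lowest located minimum.

Now the geometry, one bond at a time. On the oxygen side the path starts with O2-C4 measuring 1.41 Å at the reactant end of the path. The saddle point has O2-C4 measuring 1.85 Å at the transition state. The forecast of 1.85 Å for O2-C4 was exactly right, which counts as a hit.

On the nitrogen side, the optimised structure of the product has N1-C4 measuring 1.43 Å at the product end of the path. The saddle point shows N1-C4 measuring 1.95 Å at the transition state. The forecast of 1.95 Å for N1-C4 was exactly right, which counts as a hit.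

What remains is the electronic side of the saddle point, and where it stands on the path. Charges are IAO charges and bond orders are Wiberg bond orders in the IAO basis, at B3LYP-D3(BJ)/def2-SVP.

Take the three atoms around the migrating carbon, each at both points. For O2 the calculation has -0.31 e on O2 at the reactant end of the path and -0.42 e on O2 at the transition state. N1 carries -0.32 e on N1 at the reactant end of the path and -0.29 e on N1 at the transition state. The carbon C4 itself carries 0.53 e on C4 at the reactant end of the path and 0.50 e on C4 at the transition state.

Then the bonds. The pair at C4 shows N1-C4 with a bond order of 0.38 and O2-C4 with a bond order of 0.41. The pair at C7 shows C7-O2 with a bond order of 1.40 and C7-N1 with a bond order of 1.49.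

How far have the bonds come? N1-C4 has made 37% of its change in bond order, and O2-C4 has made 56% of its change in bond order. The two forming and breaking bonds have made 46% of their change in bond order on average. Concerning the position on the path, the blind forecast that the transition state would be central holds: the saddle point is central.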